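`C[N:3]=[N+:2]=[N-:9].C[C:1]#[C:8]C(F)F`

The ring of atoms in which the bonds change holds N3, N2, N9, C8 and C1, five atoms at the saddle point of this reaction: `C[N:3]=[N+:2]=[N-:9].C[C:1]#[C:8]C(F)F>>C[n:3]1[n:2][n:9][c:8](C(F)F)[c:1]1C`.

As drawn, from left to right, this step is a 1,3-dipolar cycloaddition of an azide to an alkyne.

Which bonds are new? In the azide, N3 carries the methyl group, N2 is the central nitrogen and N9 is the terminal one. In the alkyne, C1 carries a methyl group, C8 carries the difluoromethyl group, and C1-C8 is drawn as a triple bond. The product keeps both of those substituent patterns: its methyl groups stand on N3 and C1, and its difluoromethyl group stands on C8. Reading the labels across the arrow, N3-C1 forms and N9-C8 forms, so two new bonds join the two molecules. The chain of three nitrogens stays linked, and so do C1 and C8.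

Where were the structures found? The saddle point and the minima on both sides were optimised at B3LYP-D3(BJ)/def2-SVP. Each further level named below is a single point on those structures. Three questions remain open. How high is the barrier at the level of the optimisation? What does a change of basis set give? What does a change of functional give?

Take the level of the optimisation. For the energies from here on, unless the sentence names something else, read every energy as electronic energy at B3LYP-D3(BJ)/def2-SVP in the gas phase and every barrier as measured from the complex of the two partners. The calculation finds a barrier of 20.8 kcal/mol in electronic energy above the complex of the two partners at B3LYP-D3(BJ)/def2-SVP in the gas phase. For the step as drawn, it finds a reaction energy of -71.1 kcal/mol in electronic energy between the minima at the two ends of the path at B3LYP-D3(BJ)/def2-SVP in the gas phase.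

What does another basis set give? B3LYP-D3(BJ)/def2-TZVP keeps the functional and exchanges the basis set. A single point on the saddle point and on the minima gives a barrier of 22.2 kcal/mol in electronic energy above the complex of the two partners at B3LYP-D3(BJ)/def2-TZVP//B3LYP-D3(BJ)/def2-SVP in the gas phase. The step then carries a reaction energy of -65.1 kcal/mol in electronic energy between the minima at the two ends of the path at B3LYP-D3(BJ)/def2-TZVP//B3LYP-D3(BJ)/def2-SVP in the gas phase. Set against B3LYP-D3(BJ)/def2-SVP, B3LYP-D3(BJ)/def2-TZVP//B3LYP-D3(BJ)/def2-SVP raises the barrier, counted from the complex of the two partners, by 1.4 kcal/mol; both barriers are in electronic energy in the gas phase.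

What does another functional give? M06-2X/def2-TZVP keeps that basis set and exchanges the functional. Here the single points come to a barrier of 26.3 kcal/mol in electronic energy above the complex of the two partners at M06-2X/def2-TZVP//B3LYP-D3(BJ)/def2-SVP in the gas phase. For the step, the result is a reaction energy of -70.6 kcal/mol in electronic energy between the minima at the two ends of the path at M06-2X/def2-TZVP//B3LYP-D3(BJ)/def2-SVP in the gas phase. Set against B3LYP-D3(BJ)/def2-SVP, M06-2X/def2-TZVP//B3LYP-D3(BJ)/def2-SVP raises the barrier, counted from the complex of the two partners, by 5.5 kcal/mol; both barriers are in electronic energy in the gas phase.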